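What does the barrier of this step come to in two kinds of calculation, and what do I allow for on a next step of its class?

Let us begin with the structures as drawn, and with the reaction itself: `CC(=O)c1ccc([C@H:9]2[CH:4]=[CH:1][CH2:2]2)cc1>>CC(=O)c1ccc(/[CH:9]=[CH:4]/[CH:1]=[CH2:2])cc1`. The step drawn here, read from left to right, is an electrocyclic ring opening of a cyclobutene.

Now to the groups on and next to the reacting atoms. The reactant is a benzene ring with two substituents in para relationship. One is an acetyl group, a carbonyl carbon bearing a methyl group, and it is bonded to none of the labelled atoms. The other is the cyclobutene, joined to the benzene ring through C9. C9 bears the aryl ring, one hydrogen and two ring neighbours, C4 and C2, and it is the one stereocentre of the reactant. C4 and C1 bear one hydrogen each and share the double bond of the ring. C2 is a methylene carbon bonded to C1 and C9, with nothing on it beyond its two hydrogens. The four-membered ring holds carbon alone.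

Four bonds change among these four atoms. C9-C2, the single bond that closes the ring, breaks. C9-C4 rises to a double bond. C1-C2 rises to a double bond. C4-C1 drops to a single bond.

The product is an open-chain diene, with the new double bonds at C9-C4 and C1-C2, and the aryl ring and C1 on opposite sides of C9-C4. C9 now bears the aryl ring and one hydrogen, C4 and C1 one hydrogen each, and C2 is a methylene end.

On geometries from B3LYP-D3(BJ)/def2-SVP throughout: electronic energies in the gas phase, with barriers from the reactant at its lowest located minimum. This step's barrier is 27.4 kcal/mol at B3LYP/def2-SVP and 27.5 kcal/mol at B3LYP-D3(BJ)/def2-SVP: it moves by +0.1 kcal/mol. Over 208 steps of the class, computed alike, that change has a median of -0.7 kcal/mol; its middle eight tenths run from -1.0 kcal/mol to +0.1 kcal/mol: this step lies at the upper edge of that span. A next step of this class computed alike: its barrier at B3LYP/def2-SVP plus the class's median, give or take 0.8 kcal/mol, is what to expect at B3LYP-D3(BJ)/def2-SVP: it held in eight of ten or more of these steps. Tried on this step: 26.7 kcal/mol expected, 27.5 kcal/mol found at B3LYP-D3(BJ)/def2-SVP: off by 0.8 kcal/mol, inside the allowance.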